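Notes to self on one bicycle losing dinitrogen. At the reactant end of the path every bond still stands as drawn, and the step to read from there is `COC(=O)[C@]1(OC(C)=O)C[C@@H:6]2[N:5]=[N:3][C@@:8]1(C)[N:9]=[N:2]2>>COC(=O)[C@]1(OC(C)=O)C[CH:6]=[N:5][N:3]=[C:8]1C.[N:2]#[N:9]`. As drawn, from left to right, this step is a retro-Diels-Alder loss of dinitrogen from the bicyclic adduct of an azine and an alkene.

Going through the reactant atom by atom. The two bridgehead carbons are C6 and C8, and three bridges of two atoms each join them. Any two bridges plus the bridgeheads close a six-membered ring. One bridge is the nitrogen-nitrogen double bond N5-N3, with N5 on C6 and N3 on C8. The second is the nitrogen-nitrogen double bond N9-N2, with N9 on C8 and N2 on C6. The third is all carbon: a methylene group on C6 and a quaternary ring carbon on C8.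

What sits at the reacting carbons? C6 carries one hydrogen and has the methylene group as its carbon neighbour. C8 carries a methyl group and no hydrogen, and its carbon neighbours are that methyl group and the quaternary ring carbon. The quaternary carbon bears two groups of its own: a methyl ester group, joined through its carbonyl carbon, and an acetoxy group, joined through oxygen. So the two bridgeheads are drawn differently, and the ester and acetoxy groups stand next to C8, one atom away from it.

Now the bonds. Two bonds break: C8-N9 and N2-C6. That frees the N9-N2 bridge as `[N:2]#[N:9]`. N9-N2, a double bond in the reactant, is the triple bond of dinitrogen in the product. In what stays behind, C8-N3 rises to a double bond, C6-N5 rises to a double bond, and N5-N3 drops to a single bond. The remaining molecule is `COC(=O)[C@]1(OC(C)=O)C[CH:6]=[N:5][N:3]=[C:8]1C`, a single six-membered ring made of C6, N5, N3, C8, the quaternary carbon and the methylene group. C6 and C8 have stereo marks in the reactant and carry none in the product, while the quaternary carbon keeps its mark. The methyl group, the methyl ester group and the acetoxy group come through with their bonds as drawn.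

How far a bond has come means the share that it has made of its change in Wiberg bond order between the path's two ends; energies are electronic, at B3LYP-D3(BJ)/def2-SVP, in the gas phase, counted from the minimum at the reactant end of the path. 8.5 kcal/mol up to the saddle point, -36.6 kcal/mol from end to end of the path. The saddle point in numbers: C8-N9 1.83 Å (bond order 0.55) and N2-C6 1.79 Å (bond order 0.59). The 376 steps of its class, computed alike, have a median of 39% for how far the two breaking bonds have come at the saddle point, and eight of ten lie between 36% and 42%; here it is 41% on the mean: this step lies at the upper edge of that span, within a point of its end. Cut in two at their median reaction energy, -35.3 kcal/mol, these steps stand so: the more downhill half has its saddle points at a median of 38%, the other half at 39%: within a point of each other: in this class the two halves do not part; this step is of the more downhill half. Three classes computed alike, in the order of their median reaction energies, each with that median and with the median of how far the bonds have come at its saddle points: this step's own class, 376 steps: -35.3 kcal/mol, 39%; 210 steps of the kind an electrocyclic ring opening of a cyclobutene: -9.5 kcal/mol, 45%; 220 steps of the kind an ester pyrolysis (syn elimination of an acid from a carboxylic or carbonic ester): +8.8 kcal/mol, 53%. Within 3 points of the median of this step's class: there lie eight of ten or more of its steps, and so much a next step of the class has to allow for.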